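I read the drawing: `COc1cc(/C(=C2/O[C@@H]([C@H]3COC(C)(C)O3)[C@H]3OC(C)(C)O[C@@H]23)c2ccc(OC)c(OC[CH:5]=[CH2:8])[c:9]2)cc(OC)c1OC>>COc1cc(/C(=C2/O[C@@H]([C@H]3COC(C)(C)O3)[C@H]3OC(C)(C)O[C@@H]23)c2ccc(OC)c3[c:9]2[CH2:8][CH:5]CO3)cc(OC)c1OC`. I take the reacting atoms one at a time. C9 is a ring carbon of the aryl group and carries the radical. One ring neighbour of C9 bears the allyloxy oxygen. The other ring neighbour bears the exocyclic alkene carbon, which also holds the trimethoxyphenyl ring. C5 is the inner alkene carbon of the allyl group, joined to the methylene next to oxygen. C8 is the terminal methylene. This is a six-membered ring closure by an aryl radical on an allyl group. I list the changes. C8-C9 forms. C8-C5 becomes single. In the product the radical stands on C5, inside the new ring. Now my questions. How far apart are C8 and C9 at the saddle? How much has C8-C5 stretched there? What is the barrier? Where does the energy finish? I begin with the alkene, which shows C8-C5 of length 1.32 Å at the reactant end of the path. The geometry at the top of the barrier comes next. It has C8-C9 measuring 2.31 Å in the transition structure, beside C8-C5 at 1.35 Å at the saddle. The closed ring has C8-C9 of length 1.51 Å at the path's product end and a C8-C5 distance of 1.48 Å at the product end. I turn to the energies. For these, values are gas-phase free energy (298 K and 1 atm, low modes after Grimme), measured from the minimum at the start of the path. Behind both energies and geometries stands a neural network potential named OrbMol v2. The climb comes out as an 8.4 kcal/mol barrier. The step closes with a -35.2 kcal/mol reaction energy between the two end minima. The barrier is that of a single starting conformer. The potential imitates ωB97M-V with def2-TZVPD.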